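Student: How high is the barrier when this alkyne adds to this ring compound, and how far does the number depend on the level of theory?

Tutor: Start with the drawing, `O=C1CC[N+:1](=[CH2:8])[N-:9]1.Fc1cc(F)cc([C:5]#[CH:2])c1>>O=C1CC[N:1]2[CH2:8][C:5](c3cc(F)cc(F)c3)=[CH:2][N:9]12`, and look at what sits on each reacting atom. In the ring compound, N1 bears a positive formal charge and carries the methylene carbon C8 through a double bond. Its ring neighbour N9 bears the negative formal charge and is bonded to the carbon of the ring's carbonyl group. Two ring methylene groups link that carbonyl carbon back to N1. On the alkyne, C5 carries the aryl ring with its two fluorine atoms, while C2 carries a hydrogen atom.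

The step drawn here, read from left to right, is a 1,3-dipolar cycloaddition of an azomethine imine to an alkyne. Two bonds form, C8-C5 and N9-C2, and C8-N1 drops to a single bond. C5-C2, drawn triple on the left, is drawn double on the right.

The saddle point and the minima on both sides were optimised at B3LYP-D3(BJ)/def2-SVP. Every other level here is a single point on those geometries. So two questions are open. How high does the saddle point stand above the separated molecules, and how much energy does the whole step release? Energies are given in electronic energy at B3LYP-D3(BJ)/def2-SVP in the gas phase and a barrier is counted from the separated molecules, unless something else is named. For the climb to the saddle point, the calculation gives a 5.8 kcal/mol barrier in electronic energy above the separated molecules at B3LYP-D3(BJ)/def2-SVP in the gas phase. The step from end to end comes out with a reaction energy of -63.1 kcal/mol in electronic energy between the separate, relaxed molecules of the two sides at B3LYP-D3(BJ)/def2-SVP in the gas phase.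

Now your second question: what happens to these numbers when the structures stay and the level changes? The first level to take begins its name as the geometry's own level does, and its single points yield a 13.3 kcal/mol barrier in electronic energy above the separated molecules at B3LYP/6-31G(d)//B3LYP-D3(BJ)/def2-SVP in the gas phase. For the step from end to end, they yield a reaction energy of -54.7 kcal/mol in electronic energy between the separate, relaxed molecules of the two sides at B3LYP/6-31G(d)//B3LYP-D3(BJ)/def2-SVP in the gas phase. In electronic energy in the gas phase, the change from B3LYP-D3(BJ)/def2-SVP to B3LYP/6-31G(d)//B3LYP-D3(BJ)/def2-SVP raises the barrier, counted from the separated molecules, by 7.5 kcal/mol.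

The next set of single points has another functional and another basis set, and here the saddle point stands at a 10.8 kcal/mol barrier in electronic energy above the separated molecules at M06-2X/def2-TZVP//B3LYP-D3(BJ)/def2-SVP in the gas phase. The two ends of the step are separated by a reaction energy of -57.2 kcal/mol in electronic energy between the separate, relaxed molecules of the two sides at M06-2X/def2-TZVP//B3LYP-D3(BJ)/def2-SVP in the gas phase. In electronic energy in the gas phase, the change from B3LYP-D3(BJ)/def2-SVP to M06-2X/def2-TZVP//B3LYP-D3(BJ)/def2-SVP raises the barrier, counted from the separated molecules, by 5.0 kcal/mol.

The last set of single points has another functional, shares its basis set with the geometry's own level and places the saddle point at a 7.5 kcal/mol barrier in electronic energy above the separated molecules at ωB97X-D/def2-SVP//B3LYP-D3(BJ)/def2-SVP in the gas phase. For the two ends, it comes to a reaction energy of -69.4 kcal/mol in electronic energy between the separate, relaxed molecules of the two sides at ωB97X-D/def2-SVP//B3LYP-D3(BJ)/def2-SVP in the gas phase. In electronic energy in the gas phase, the change from B3LYP-D3(BJ)/def2-SVP to ωB97X-D/def2-SVP//B3LYP-D3(BJ)/def2-SVP raises the barrier, counted from the separated molecules, by 1.7 kcal/mol.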